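Which bonds have to be made and broken, between which labelled atoms, in the step `C[c:9]1[cH:8][cH:5]c(=O)o[cH:3]1.c1coc([C:2]#[CH:4])c1>>C[C:9]1=[CH:8][C@@H:5]2C(=O)O[C@H:3]1[C:2](c1ccco1)=[CH:4]2`? The step drawn here, read from left to right, is a Diels-Alder reaction of a 2-pyrone with an alkyne. Two bonds form, C5-C4 and C3-C2, and no bond between two atoms breaks outright. The left side holds two molecules. The pyrone `C[c:9]1[cH:8][cH:5]c(=O)o[cH:3]1` is a six-membered ring of five carbons and one oxygen; the ring runs C3, C9, C8, C5, a carbonyl carbon, the ring oxygen, and back to C3. Of the two pyrone carbons that take new bonds, C3 carries a hydrogen and is bonded to the ring oxygen, and C5 carries a hydrogen and is bonded to the carbonyl carbon. C9 bears a methyl group and C8 a hydrogen. The alkyne `c1coc([C:2]#[CH:4])c1` has a carbon-carbon triple bond, C4-C2, whose end C4 carries a hydrogen and whose other carbon C2 carries a furan ring, bonded through the ring carbon next to the furan oxygen. The right side holds one molecule, `C[C:9]1=[CH:8][C@@H:5]2C(=O)O[C@H:3]1[C:2](c1ccco1)=[CH:4]2`. C8-C9 rises to a double bond, while C5-C8 drops to a single bond and C9-C3 drops to a single bond. C4-C2 is a double bond in the product. C3 and C5 are now the two bridgeheads of a bicycle, and three bridges of two atoms each run between them: C9 with C8, C2 with C4, and the carbonyl carbon with the ring oxygen. Both bridgeheads are drawn with a defined configuration. By reaction energy is meant the difference between the separate, relaxed molecules of the two sides; electronic energies in the gas phase are used throughout; the geometries come from B3LYP-D3(BJ)/def2-SVP and stay the same at both levels. This step's reaction energy reads -41.7 kcal/mol at B3LYP-D3(BJ)/def2-SVP and -43.9 kcal/mol at ωB97M-V/def2-TZVP: the reaction energy shifts by -2.2 kcal/mol. For this class (389 counted steps), the median shift is -2.1 kcal/mol and eight of ten fall between -3.2 kcal/mol and -1.2 kcal/mol; this step is among those counted and lies inside that span. For a further step of this class, the estimate of the reaction energy at ωB97M-V/def2-TZVP is the value at B3LYP-D3(BJ)/def2-SVP less 2.1 kcal/mol, with a margin of 1.1 kcal/mol (how far that span reaches from its median); what the margin covers is the shift's spread among the counted steps, not the error of either level. For this step the rule yields -41.7 kcal/mol less 2.1 kcal/mol, that is -43.8 kcal/mol; the calculation at ωB97M-V/def2-TZVP has -43.9 kcal/mol, a gap of 0.1 kcal/mol, inside the margin.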